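What is the barrier of this step, when one saddle point can be quoted as so many different numbers?

Let us start with the drawing: `CC[C:1](/[CH:3]=[C:7](/C)[O:9][C:4](C)=O)=[N:5]\C>>CC/[C:1](=[CH:3]/[C:7](C)=[O:9])[N:5](C)[C:4](C)=O`. On the left, C4 carries a methyl group and a carbonyl oxygen and is bonded to O9. O9 sits on C7, which also bears a methyl group, and C7 is double bonded to C3, which carries one hydrogen. C3 is joined to C1, which carries an ethyl group and is double bonded to N5, and N5 bears a methyl group. On the right, N5-C4 forms and O9-C4 breaks. C1-C3 rises to a double bond, C7-O9 rises to a double bond, N5-C1 drops to a single bond and C3-C7 drops to a single bond. The step drawn here, read from left to right, is a 1,5-shift of an acyl group from oxygen to nitrogen.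

The forecaster pictured the lone pair on N5 attacking C4 and breaking the bond from C4 to O9 in one concerted motion. It reasoned that N5 would be a moderately good nucleophile, and that the carbonyl at C4 would be only modestly electrophilic. Charge separation at the saddle point was expected to make the climb harder. For the ends of the step, the forecaster reasoned that an amide and a ketone should be more stable than an ester and an imine. The product should keep its conjugation, and the step should release energy overall.

To measure all this, keep one convention in mind: energies are given in electronic energy at ωB97M-V/def2-TZVP//B3LYP-D3(BJ)/def2-SVP in the gas phase, unless something else is named, and a barrier is counted from the reactant at its lowest located minimum. The calculation finds a barrier in electronic energy above the reactant at its lowest located minimum at ωB97M-V/def2-TZVP//B3LYP-D3(BJ)/def2-SVP in the gas phase that comes to 7.4 kcal/mol. The blind forecast of 28.0 kcal/mol for the barrier in electronic energy above the reactant at its lowest located minimum at ωB97M-V/def2-TZVP//B3LYP-D3(BJ)/def2-SVP in the gas phase was 20.6 kcal/mol too high.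

Now go through the kinds of energy at that same saddle point. Zero-point energy brings us to a barrier in electronic energy with zero-point energy above the reactant at its lowest located minimum at ωB97M-V/def2-TZVP//B3LYP-D3(BJ)/def2-SVP in the gas phase that comes to 7.6 kcal/mol. Enthalpy comes next, with a barrier in enthalpy above the reactant at its lowest located minimum at ωB97M-V/def2-TZVP//B3LYP-D3(BJ)/def2-SVP in the gas phase that comes to 6.8 kcal/mol. Free energy then stands at a barrier in free energy (harmonic, 1 atm) above the reactant at its lowest located minimum at ωB97M-V/def2-TZVP//B3LYP-D3(BJ)/def2-SVP in the gas phase that comes to 9.8 kcal/mol. Treat the low modes separately and you have a barrier in free energy (low modes after Grimme, 1 atm) above the reactant at its lowest located minimum at ωB97M-V/def2-TZVP//B3LYP-D3(BJ)/def2-SVP in the gas phase that comes to 8.9 kcal/mol.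

The standard state of a free energy says at which fixed concentration or pressure each species is counted, and for dissolved species that reference is a concentration rather than a gas pressure. That reference gives a barrier in free energy (harmonic, 1 M) above the reactant at its lowest located minimum at ωB97M-V/def2-TZVP//B3LYP-D3(BJ)/def2-SVP in the gas phase that comes to 9.8 kcal/mol. With the low modes as before, there is a barrier in free energy (low modes after Grimme, 1 M) above the reactant at its lowest located minimum at ωB97M-V/def2-TZVP//B3LYP-D3(BJ)/def2-SVP in the gas phase that comes to 8.9 kcal/mol.

You can also ask where the count begins. The minimum at the reactant end of the path is a starting point of its own, and from it the calculation has a barrier in electronic energy above the minimum at the reactant end of the path at ωB97M-V/def2-TZVP//B3LYP-D3(BJ)/def2-SVP in the gas phase that comes to 7.2 kcal/mol.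

Finally, where does the step lead? The step ends with a reaction energy of -10.5 kcal/mol in electronic energy between the minima at the two ends of the path at ωB97M-V/def2-TZVP//B3LYP-D3(BJ)/def2-SVP in the gas phase. The two sides show a reaction energy of -10.5 kcal/mol in electronic energy between the separate, relaxed molecules of the two sides at ωB97M-V/def2-TZVP//B3LYP-D3(BJ)/def2-SVP in the gas phase. The path also has a reaction energy of -11.5 kcal/mol in electronic energy between the minima at the two ends of the path at B3LYP-D3(BJ)/def2-SVP in the gas phase. The blind forecast of -14.0 kcal/mol for the reaction energy in electronic energy between the separate, relaxed molecules of the two sides at ωB97M-V/def2-TZVP//B3LYP-D3(BJ)/def2-SVP in the gas phase was 3.5 kcal/mol too low.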